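`Clc1cc[n:4]cc1.FC(F)(F)[C:9](=[O:5])[O:7][OH:6]`

N4-O6 and H6-O5 have to be made, and O6-H6 and O6-O7 have to be broken, in the reaction `Clc1cc[n:4]cc1.FC(F)(F)[C:9](=[O:5])[O:7][OH:6]>>Clc1cc[n+:4]([O-:6])cc1.FC(F)(F)[C:9]([OH:5])=[O:7]`. The step drawn here, read from left to right, is an oxidation of a pyridine at nitrogen to its N-oxide by a peracid.

Two molecules stand on the left. One is chloropyridine, a six-membered ring of five carbons and the nitrogen N4, with chlorine on the ring carbon opposite N4. As drawn, N4 has two ring carbons as neighbours, and it carries neither a hydrogen nor a formal charge. The other is trifluoroperacetic acid, in which C9 bears the trifluoromethyl group, a double bond to O5 and a single bond to O7. From O7 the peroxy chain runs on to O6, and H6 closes it at O6.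

Two molecules stand on the right as well. One is the oxide of the chlorinated ring, with O6 bonded to N4, a formal positive charge on N4 and a formal negative charge on O6. The other is trifluoroacetic acid, with the former H6 on O5.

O6 passes from O7 to N4, and H6 passes from O6 to O5. The oxygen that N4 receives is therefore the end atom of the peroxy chain, the one that carried H6. O7, bonded to both C9 and O6 on the left, has C9 as its sole partner on the right, and O7-C9 rises to a double bond. C9-O5 drops to a single bond.

All energies are electronic energies in the gas phase; one set of geometries, optimised at B3LYP-D3(BJ)/def2-SVP, serves both levels; reaction energies are differences between the separate, relaxed molecules of the two sides. This step's reaction energy reads -27.8 kcal/mol at B3LYP-D3(BJ)/def2-SVP and -26.8 kcal/mol at B3LYP-D3(BJ)/def2-TZVP: the reaction energy shifts by +1.0 kcal/mol. Over 58 counted steps of this class, the same change of level shifts the reaction energy by +1.0 kcal/mol in the median, by +0.8 kcal/mol to +1.5 kcal/mol in eight of ten; among those counted, this step lies inside that span. With a further step of this class in hand, the class's rule gives that step's reaction energy at B3LYP-D3(BJ)/def2-TZVP as the one at B3LYP-D3(BJ)/def2-SVP plus 1.0 kcal/mol, with a margin of 0.5 kcal/mol, as far as that span reaches from the median; that margin is on the change of level alone. On this step -27.8 kcal/mol plus 1.0 kcal/mol gives -26.8 kcal/mol, which is the value computed at B3LYP-D3(BJ)/def2-TZVP to the tenth; without the median shift the two values lie 1.0 kcal/mol apart.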